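The bonds to be made and broken can be read off the drawing: `C1CC1[NH2+:8][BH3-:5].Fc1cccc([CH:7]=[O:2])c1>>C1CC1[NH:8][BH2:5].Fc1cccc([CH2:7][OH:2])c1`. H8-O2 and H5-C7 form, while H8-N8 and B5-H5 break. On the left, H8 is bonded to the nitrogen N8 and H5 to the boron B5, and N8 and B5 are joined to each other. N8 also carries a three-membered carbon ring and a formal plus charge, and B5 carries a formal minus charge. The second molecule is an aldehyde with a fluorine on its benzene ring, and its carbon C7 is doubly bonded to O2. On the right, the former H8 is bonded to O2 and the former H5 to C7, so the aldehyde has become an alcohol and C7-O2 drops to a single bond. N8 and B5 are drawn neutral there.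

The step drawn here, read from left to right, is a transfer of two hydrogens from an amine borane to a carbonyl group.

How high is the pass between the two sides? Which kind of energy is being quoted, and from which starting point is the height counted?

To put numbers on the step, the level is ωB97M-V/def2-TZVP//B3LYP-D3(BJ)/def2-SVP in the gas phase, the energies are given in electronic energy and a barrier is counted from the separated molecules, unless something else is named. On that footing the step has a barrier of 5.2 kcal/mol above the separated molecules, in electronic energy at ωB97M-V/def2-TZVP//B3LYP-D3(BJ)/def2-SVP in the gas phase. One move on from the bare energy comes a barrier of 4.1 kcal/mol above the separated molecules, in electronic energy with zero-point energy at ωB97M-V/def2-TZVP//B3LYP-D3(BJ)/def2-SVP in the gas phase. Next in line stands a barrier of 3.5 kcal/mol above the separated molecules, in enthalpy at ωB97M-V/def2-TZVP//B3LYP-D3(BJ)/def2-SVP in the gas phase. The free energy brings a barrier of 16.4 kcal/mol above the separated molecules, in free energy (harmonic, 1 atm) at ωB97M-V/def2-TZVP//B3LYP-D3(BJ)/def2-SVP in the gas phase. A separate handling of the soft vibrations brings a barrier of 17.6 kcal/mol above the separated molecules, in free energy (low modes after Grimme, 1 atm) at ωB97M-V/def2-TZVP//B3LYP-D3(BJ)/def2-SVP in the gas phase. The standard state of a free energy for dissolved molecules is the agreed concentration at which every species is taken to stand. Quoted at that reference, the step has a barrier of 14.5 kcal/mol above the separated molecules, in free energy (harmonic, 1 M) at ωB97M-V/def2-TZVP//B3LYP-D3(BJ)/def2-SVP in the gas phase. With the soft vibrations handled as in the previous case, the same reference brings a barrier of 15.7 kcal/mol above the separated molecules, in free energy (low modes after Grimme, 1 M) at ωB97M-V/def2-TZVP//B3LYP-D3(BJ)/def2-SVP in the gas phase.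

All of these heights start from the separated molecules. The two partners also form a complex at the reactant end of the path. Counted from there, the step has a barrier of 15.6 kcal/mol above the complex of the two partners, in electronic energy at ωB97M-V/def2-TZVP//B3LYP-D3(BJ)/def2-SVP in the gas phase. The free energy from that same complex shows a barrier of 16.0 kcal/mol above the complex of the two partners, in free energy (harmonic, 1 M) at ωB97M-V/def2-TZVP//B3LYP-D3(BJ)/def2-SVP in the gas phase. How far apart do the two zeros lie? Counted from the complex of the two partners the barrier in electronic energy at B3LYP-D3(BJ)/def2-SVP in the gas phase is 12.9 kcal/mol higher than counted from the separated molecules. The depth of the complex is no sharp number here: in a double-zeta basis close partners borrow each other's basis functions, and that lowers both the complex and the transition state by a few kcal/mol against the separated molecules.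

Where does the step lead? The path shows a reaction energy that comes to -14.3 kcal/mol between the minima at the two ends of the path, in electronic energy at B3LYP-D3(BJ)/def2-SVP in the gas phase. The step has a reaction energy that comes to -16.8 kcal/mol between the minima at the two ends of the path, in electronic energy at ωB97M-V/def2-TZVP//B3LYP-D3(BJ)/def2-SVP in the gas phase.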